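In `[CH2:2]=[C:9]([CH2:6][Se@:1](C)=[O:5])c1ccncc1` the selenium atom Se1 carries a methyl group, the oxygen O5 and the methylene carbon C6. C6 is joined to C9, which bears a pyridine ring and the terminal methylene carbon C2. The step as drawn is `C[Se@@:1]([CH2:6][C:9](c1ccncc1)=[CH2:2])=[O:5]>>C[Se:1][O:5][CH2:2][C:9](c1ccncc1)=[CH2:6]`. The step drawn here, read from left to right, is a [2,3]-sigmatropic rearrangement of an allylic sulfoxide or selenoxide (the Mislow-Evans type). The new bond C2-O5 forms and C6-Se1 breaks. C9-C6 rises to a double bond, C2-C9 drops to a single bond, and Se1-O5 drops to a single bond. At the transition state the reacting atoms form a ring of five atoms.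

From these structures one would expect an easy shift. The forecaster reasoned that the carbon-selenium bond was long and weak and that selenium tolerated positive charge, but mistakenly took that charge to be building on it, when selenium starts out positive in the selenoxide and becomes less so as it is reduced. The forecaster thought the oxygen nucleophilic because the selenium-oxygen link was ylide-like. The pyridine ring on C9 was expected to stabilize both ends of the path alike since C9 would keep a double bond throughout. The forecaster judged the exchange of bonds favorable because the new carbon-oxygen bond was strong and selenium preferred the lower-valent form.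

The height of the barrier is the first question. Energies are given in electronic energy at ωB97M-V/def2-TZVP//B3LYP-D3(BJ)/def2-SVP in the gas phase, unless something else is named, and a barrier is counted from the reactant at its lowest located minimum. The calculation gives a barrier of 16.7 kcal/mol in electronic energy above the reactant at its lowest located minimum at ωB97M-V/def2-TZVP//B3LYP-D3(BJ)/def2-SVP in the gas phase. The blind forecast of 13.0 kcal/mol for the barrier in electronic energy above the reactant at its lowest located minimum at ωB97M-V/def2-TZVP//B3LYP-D3(BJ)/def2-SVP in the gas phase was 3.7 kcal/mol too low.

The other kinds of energy follow in turn. Next comes a barrier of 16.2 kcal/mol in electronic energy with zero-point energy above the reactant at its lowest located minimum at ωB97M-V/def2-TZVP//B3LYP-D3(BJ)/def2-SVP in the gas phase. For enthalpy the step has a barrier of 15.8 kcal/mol in enthalpy above the reactant at its lowest located minimum at ωB97M-V/def2-TZVP//B3LYP-D3(BJ)/def2-SVP in the gas phase. Going from electronic energy to enthalpy at B3LYP-D3(BJ)/def2-SVP in the gas phase moves the barrier, counted from the reactant at its lowest located minimum, by 0.9 kcal/mol, which counts as about the same.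

The free energy of activation is the difference in Gibbs free energy between the saddle point and the reactant minimum, the quantity that enters a rate expression. In free energy the step has a barrier of 16.7 kcal/mol in free energy (harmonic, 1 atm) above the reactant at its lowest located minimum at ωB97M-V/def2-TZVP//B3LYP-D3(BJ)/def2-SVP in the gas phase. Going from electronic energy to free energy (harmonic, 1 atm) at B3LYP-D3(BJ)/def2-SVP in the gas phase moves the barrier, counted from the reactant at its lowest located minimum, by 0.0 kcal/mol, which counts as about the same. The Grimme treatment of low modes gives a barrier of 16.7 kcal/mol in free energy (low modes after Grimme, 1 atm) above the reactant at its lowest located minimum at ωB97M-V/def2-TZVP//B3LYP-D3(BJ)/def2-SVP in the gas phase. A change of standard state gives a barrier of 16.7 kcal/mol in free energy (harmonic, 1 M) above the reactant at its lowest located minimum at ωB97M-V/def2-TZVP//B3LYP-D3(BJ)/def2-SVP in the gas phase. With both treatments the step has a barrier of 16.7 kcal/mol in free energy (low modes after Grimme, 1 M) above the reactant at its lowest located minimum at ωB97M-V/def2-TZVP//B3LYP-D3(BJ)/def2-SVP in the gas phase.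

The path leads on to `C=C(CO[Se]C)c1ccncc1`. The step has a reaction energy of -14.6 kcal/mol in electronic energy between the minima at the two ends of the path at ωB97M-V/def2-TZVP//B3LYP-D3(BJ)/def2-SVP in the gas phase. The same path has a reaction energy of -19.2 kcal/mol in electronic energy between the minima at the two ends of the path at B3LYP-D3(BJ)/def2-SVP in the gas phase. The two sides have a reaction energy of -14.1 kcal/mol in electronic energy between the separate, relaxed molecules of the two sides at ωB97M-V/def2-TZVP//B3LYP-D3(BJ)/def2-SVP in the gas phase. The blind forecast of -14.0 kcal/mol for the reaction energy in electronic energy between the separate, relaxed molecules of the two sides at ωB97M-V/def2-TZVP//B3LYP-D3(BJ)/def2-SVP in the gas phase was 0.1 kcal/mol too high, which counts as a hit.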